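`O=c1o[cH:2][cH:6][cH:8][c:1]1C(F)(F)F.FC(F)[C:4]#[CH:9]>>O=C1O[C@H:2]2[CH:6]=[CH:8][C@:1]1(C(F)(F)F)[CH:9]=[C:4]2C(F)F`

`O=c1o[cH:2][cH:6][cH:8][c:1]1F.FC(F)[C:4]#[CH:9]>>O=C1O[C@H:2]2[CH:6]=[CH:8][C@:1]1(F)[CH:9]=[C:4]2C(F)F`

Read from left to right, both reactions drawn here are of one class: each is a Diels-Alder reaction of a 2-pyrone with an alkyne.

One change separates the two structures: the group on C1 of the pyrone ring, a trifluoromethyl group in the trifluoromethyl member and a single fluorine atom in the fluoro member. Everything else in the drawings is shared. The pyrone is a six-membered ring with one ring oxygen, a carbonyl carbon beside it, and four further ring carbons. Going round from the ring oxygen: C2, C6, C8, C1, then back to the carbonyl carbon. C2, C6 and C8 each carry a hydrogen. The partner in both members is one terminal alkyne: C9 carries the hydrogen, C4 carries a difluoromethyl group. C1 and C2 are the ends of the diene. Two bonds form, C1-C9 and C2-C4, and none is drawn as breaking. In the drawn products C8-C6 rises to a double bond, C1-C8 and C6-C2 each drop to a single bond, and C9-C4 is a double bond where the alkyne has a triple one. The changed group stands directly on C1, an atom that gains a bond, and stays there. Each product is a bicyclic lactone with C1 and C2 as bridgeheads. Three two-atom bridges link them: the carbonyl carbon with the ring oxygen, C8 with C6, and C9 with C4.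

Either member's barrier starts from the separated molecules; two barriers that lie 1.0 kcal/mol or less apart count as too close to call; the geometries come from B3LYP-D3(BJ)/def2-SVP for both levels; all barriers here are electronic energies in the gas phase.

The barriers at B3LYP-D3(BJ)/def2-SVP are 14.9 kcal/mol for the trifluoromethyl member and 14.0 kcal/mol for the fluoro member, a gap of 0.9 kcal/mol: too close to call.

At B3LYP-D3(BJ)/def2-TZVP, the trifluoromethyl member has a barrier of 19.6 kcal/mol and the fluoro member one of 18.1 kcal/mol; the fluoro member's is the lower by 1.5 kcal/mol.

From B3LYP-D3(BJ)/def2-SVP to B3LYP-D3(BJ)/def2-TZVP the trifluoromethyl member's barrier moves by +4.7 kcal/mol and the fluoro member's by +4.1 kcal/mol; the fluoro member's barrier less the trifluoromethyl member's makes a gap of -0.9 kcal/mol before the change and of -1.5 kcal/mol after, a move of 0.6 kcal/mol.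

Among 550 counted pairs that 320 reactions of the class form, a gap moves by 0.6 kcal/mol in the median where a barrier moves by 3.7 kcal/mol (sizes alone), and by 1.0 kcal/mol or less in eight pairs of ten; of the 355 pairs whose gap is called at B3LYP-D3(BJ)/def2-SVP, the order at B3LYP-D3(BJ)/def2-TZVP is the same in 307, the reverse in none and too close to call in 48; this pair is among those counted.

When a further pair of the class is taken up, the estimate of the gap at B3LYP-D3(BJ)/def2-TZVP is the gap at B3LYP-D3(BJ)/def2-SVP, to within 1.0 kcal/mol in eight cases of ten; a barrier by itself moves by 3.7 kcal/mol in the median, at least twice as far as a gap (0.6 kcal/mol); how true either level is lies outside these numbers.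

This pair's gap moves by 0.6 kcal/mol, within the allowance of 1.0 kcal/mol; at B3LYP-D3(BJ)/def2-SVP the two are too close to call; at B3LYP-D3(BJ)/def2-TZVP the fluoro member has the lower barrier.

How often such an estimate holds was counted on some computed cases of the class; for further cases it may hold less often.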